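In `C/[N:8]=[CH:3]/C`, C3 and N8 each carry a methyl group and share a double bond, and C3 also carries one hydrogen. In `[H]/N=[CH:4]\[NH:7]O`, C4 carries one hydrogen and an imino group, while N7 carries one hydrogen and a hydroxyl group. The reaction as drawn is `C/[N:8]=[CH:3]/C.[H]/N=[CH:4]\[NH:7]O>>[H]/N=[CH:4]\[CH:3](C)[N:8](C)[NH:7]O`. Two bonds form, C3-C4 and N8-N7, and N7-C4 breaks, while C3-N8 drops to a single bond. N7 keeps its hydroxyl group and C4 keeps its imino group in the drawn product. The atoms C3, C4, N7 and N8 make up the ring of four atoms at the transition state.

The forecaster reasoned that N8 would be the nucleophilic end of its molecule. It reasoned that the hydroxyl group would make N7 able to accept that nucleophile. The forecaster expected N8-N7 to form ahead of the other changes, with N7-C4 loosening as N7 is drawn toward N8. Electron density gathering on C4 should then allow C3-C4 to form last, and the forecaster judged that this would give a path in two stages. The transition state was expected to sit near the middle of the path. The forecaster thought that breaking N7-C4 in a four-centre arrangement would remain costly despite that polar help.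

Now to the calculation. Here what follows is electronic energy at B3LYP-D3(BJ)/def2-SVP in the gas phase wherever nothing else is named, with each barrier counted from the complex of the two partners. In addition, the bond orders are of Wiberg's kind, in the IAO basis.

Where on the path does the transition state lie? The transition state lies at 33% of the stretch of the path in which the bonds change. Around C4 the calculation finds that at 33% of the stretch of the path in which the bonds change the electronic energy at B3LYP-D3(BJ)/def2-SVP in the gas phase is 91.4 kcal/mol above the complex of the two partners, with C3-C4 at 1.73 Å (bond order 0.68), N8-N7 at 2.01 Å (0.43), N7-C4 at 1.59 Å (0.79). The forecast that N8-N7 would form first and C3-C4 last does not hold: here C3-C4 is ahead of N8-N7. The calculation yields a barrier in electronic energy above the complex of the two partners at ωB97M-V/def2-TZVP//B3LYP-D3(BJ)/def2-SVP in the gas phase that comes to 96.6 kcal/mol. Beside it stands a barrier in electronic energy above the complex of the two partners at B3LYP-D3(BJ)/def2-SVP in the gas phase that comes to 91.4 kcal/mol. The blind forecast of 38.0 kcal/mol for the barrier in electronic energy above the complex of the two partners at B3LYP-D3(BJ)/def2-SVP in the gas phase was 53.4 kcal/mol too low. On the place of the saddle point, the blind forecast that the transition state would be central holds: judged by how far the bond changes have come at the transition state, 46% on average (under 40% early, over 60% late), the transition state is central; the per cent of the stretch says where it lies on the way, which is another measure.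

And do the bonds change together or one after the other? Along the path C3-C4 changes before N7-C4. As for N8-N7 and N7-C4, the blind forecast that N8-N7 would change before N7-C4 along the path has the numbers leaning in its favour: they put N8-N7 ahead of N7-C4, though not by enough on every measure for a firm call. The forecast that the path would run in two stages does not hold: along the path the bonds change in one stage.

Attention then moves to N7, where at 75% of the stretch of the path in which the bonds change the electronic energy at B3LYP-D3(BJ)/def2-SVP in the gas phase is 52.1 kcal/mol above the complex of the two partners, with C3-C4 at 1.53 Å (bond order 0.96), N8-N7 at 1.55 Å (0.91), N7-C4 at 1.94 Å (0.32). At 75% of that stretch the path is not yet at its end: the energy there lies 34.0 kcal/mol above the minimum at the product end of the path. For the step, the calculation arrives at an 18.1 kcal/mol reaction energy in electronic energy between the minima at the two ends of the path at B3LYP-D3(BJ)/def2-SVP in the gas phase.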